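`CC(C)[C:2]#[N+:5][O-:6].C/[CH:3]=[CH:1]/[N+](=O)[O-]`

The bonds that change in this case lie in a ring of five atoms, C2, N5, O6, C3 and C1, and the discussion can be kept to that ring. Three of the atoms come from `CC(C)[C:2]#[N+:5][O-:6]`, in which C2 carries the isopropyl group and is drawn with a triple bond to N5, while N5 bears a formal positive charge and O6 a formal negative one. The other two atoms come from `C/[CH:3]=[CH:1]/[N+](=O)[O-]`, where C1 carries the nitro group and C3 a methyl group. In the product `CC(C)[C:2]1=[N:5][O:6][C@H:3](C)[C@H:1]1[N+](=O)[O-]` the ring is closed. The bond C2-C1 forms, and O6-C3 forms as well. Within the partners, C2-N5 drops to a double bond and C1-C3 drops to a single bond.

The drawn structures say what is made; they are silent on how the change is spread over the path. Three questions are open. Where in the course of the bond changes does the transition state lie? How do the two new bonds stand relative to each other there? And how high is the barrier?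

Two conventions are needed for what comes next. On bonding, by bond order is meant the Wiberg bond order in the IAO basis, by charge the IAO charge. On energies, barriers are counted from the complex of the two partners; unless something else is named they are given in electronic energy, in the gas phase, at B3LYP-D3(BJ)/def2-SVP.

The path is followed from the reactant end, and the things to look at are the two gaps across which the partners join, one between carbon atoms and one between oxygen and carbon. In the calculation, at 25% of the stretch of the path in which the bonds change the electronic energy at B3LYP-D3(BJ)/def2-SVP in the gas phase is 13.6 kcal/mol above the complex of the two partners, with C2-C1 at 2.39 Å (bond order 0.13), O6-C3 at 2.28 Å (0.17).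

The place of the saddle point can now be asked for. According to the computed path, the transition state comes at 40% of the stretch of the path in which the bonds change. As to the character of that point, judged by how far the bond changes have come, the transition state is early. For the two closing bonds, at the transition state, O6-C3 and C2-C1 are about equally far along. The profile has no intermediate to discuss: the path runs in one stage.

Beyond the saddle point the same two gaps remain the quantities of interest, now on the product side of the summit. There, at 50% of the stretch of the path in which the bonds change the electronic energy at B3LYP-D3(BJ)/def2-SVP in the gas phase is 14.3 kcal/mol above the complex of the two partners, with C2-C1 at 2.11 Å (bond order 0.42), O6-C3 at 2.05 Å (0.41). For the carbon-carbon bond the calculation finds that C2-C1 is half changed at 55% of the stretch of the path in which the bonds change, and for the carbon-oxygen bond that O6-C3 is half changed at 55% of that stretch.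

What is shown is a single gas-phase path for one pair of partners, and the height of the summit is a model value. The path's own profile yields a 15.6 kcal/mol barrier in electronic energy above the complex of the two partners at B3LYP-D3(BJ)/def2-SVP in the gas phase. Single-point energies on the same geometries yield a 17.2 kcal/mol barrier in electronic energy above the complex of the two partners at ωB97M-V/def2-TZVP//B3LYP-D3(BJ)/def2-SVP in the gas phase.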